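I start with what the forecaster could see. It had the two drawn structures, the list of bonds that change, the level, the medium and the questions. It had no energy, no length and no bond order from the calculation.

I read the structures myself before going on. The reactant is `C[CH:3](C)[C:6](=O)[C:1](N)=[CH2:2]`. The carbonyl carbon C6 carries the isopropyl carbon C3 on one side and C1 on the other. C1 bears the amino group and is doubly bonded to the methylene carbon C2. The product is `C[CH:3](C)[C:1]1(N)[C:6](=O)[CH2:2]1`. Now C1, C6 and C2 sit in a ring of three atoms, and the isopropyl group hangs on C1. The bookkeeping is short. C3-C6 breaks. C3-C1 forms. C6-C2 forms. C1-C2 drops to a single bond. The isopropyl group moves from one carbon to its neighbour, and the chain closes in the same step.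

Now the forecaster's reasoning. The forecaster thought that the open chain is stabilised by conjugation of amino group, double bond and carbonyl. It reasoned that the small ring of the product keeps none of that conjugation. The reaction should therefore cost a good deal of energy, and the transition state was expected to be late, close to the product in its look. On the barrier, the forecaster reasoned that a secondary alkyl carbon migrates reasonably well, and it thought that the amino group would help C6 to bond at C2. Against that, the forecaster argued that no formal charge pushes the shift and that a three-membered ring has to be made, so the barrier should lie above that of ordinary pericyclic closures. For a late transition state it expected the breaking C3-C6 bond to be well stretched. The forming C6-C2 bond should be advanced, yet it was expected to stay above the length of a normal ring bond.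

I turn to the calculation and take the geometry before anything else. The saddle point is a true one, with a single imaginary frequency of 389i cm-1, and its reacting atoms form a ring of four atoms. I begin with the bond that closes the ring. The optimised saddle point has C6-C2 measuring 1.58 Å at the transition state, and the same bond ends as C6-C2 measuring 1.47 Å at the product end of the path. The blind forecast of 1.95 Å for C6-C2 at the transition state came out 0.37 Å too long.

Next the bond that lets the isopropyl group go. It begins as C3-C6 measuring 1.54 Å at the reactant end of the path, and the saddle point shows C3-C6 measuring 1.82 Å at the transition state. For this bond, the forecast of 2.15 Å for C3-C6 came out 0.33 Å too long.

The third bond is the one that receives the migrating carbon. I find C3-C1 measuring 2.26 Å.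

How far has each bond come? I need a convention here: charges are IAO charges and bond orders are Wiberg bond orders in the IAO basis, at B3LYP-D3(BJ)/def2-SVP. With that fixed, C6-C2 stands at 83% of its change in bond order at the transition state. Then C3-C6 stands at 44% of its change in bond order, and C3-C1 stands at 22% of its change in bond order. I also want to know which stretch carries the motion over the top: of the stretching of the three forming and breaking bonds in the imaginary mode, C3-C6 makes up 73%. One overall figure remains: on average the three forming and breaking bonds stand at 50% of their change in bond order at the transition state. As to where the saddle point lies between the two ends, the blind forecast that the transition state would be late does not hold: the transition state is central.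

Only the energies are left. I fix the convention once: the level is ωB97M-V/def2-TZVP//B3LYP-D3(BJ)/def2-SVP in the gas phase and the energies are given in electronic energy, unless something else is named; a barrier is counted from the minimum at the reactant end of the path. Going from the open chain to the ring costs a 22.1 kcal/mol reaction energy in electronic energy between the minima at the two ends of the path at ωB97M-V/def2-TZVP//B3LYP-D3(BJ)/def2-SVP in the gas phase. I check the climb with another functional and get a 75.2 kcal/mol barrier in electronic energy above the minimum at the reactant end of the path at M06-2X/def2-TZVP//B3LYP-D3(BJ)/def2-SVP in the gas phase. The reference value for the climb is a 77.3 kcal/mol barrier in electronic energy above the minimum at the reactant end of the path at ωB97M-V/def2-TZVP//B3LYP-D3(BJ)/def2-SVP in the gas phase. The blind forecast of 48.0 kcal/mol for the barrier in electronic energy above the minimum at the reactant end of the path at ωB97M-V/def2-TZVP//B3LYP-D3(BJ)/def2-SVP in the gas phase came out 29.3 kcal/mol too low.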